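How high is the barrier of this step? Turn to the drawing and read it atom by atom.

`[Rh+2:4]<-1<-2<-3<-4([O:5]C(C)=[O:1])(<-[n:3]5c(-c6oc7ccccc7/c([cH:6]6)=N/O)cc6n(c5)c(cc6C)C)<-[cH]5[cH]1[cH]4[cH-]2[cH]35>>[Rh+2:4]<-1<-2<-3<-4<-5(<-[O:5]=C([OH:1])C)(<-[cH]6[cH]1[cH]2[cH-]3[cH]46)[c:6]1c(-c2cc3n(c(cc3C)C)c[n:3]25)oc2c(cccc2)/c1=N/O`

The change drawn is a metalation of an aromatic carbon by rhodium, with the proton passed to a bound carboxylate. What sits on the metal? In the starting complex Rh4 holds cyclopentadienyl and acetate. You also find N3 on Rh4; it lies in a ring with a second nitrogen, and that ring is fused to a pyrrole ring with two methyl groups. A single bond joins this frame to an oxygen-containing ring fused to a benzene ring, and there C6 carries H6 beside the carbon with the oxime. At the start C6 is within reach of Rh4, a contact that is not drawn. Which bonds change? By the drawing, Rh4-C6 and H6-O1 form, and C6-H6 breaks. What gives the numbers you will meet below? The source of both geometries and energies is OrbMol v2, a neural network potential. The system is a singly charged cation, computed without a counterion. This is a single step of the cycle, from a complex taken as formed.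

A forecaster first saw the drawing, the kind of step and a note on the starting form, and no number. It reasoned that the cyclopentadienyl ring, carrying no methyl groups, left the metal somewhat more electrophilic, which favoured attack on the electron-rich carbon C6 and promised a strong new bond there. With N3 already bound, closing the metallacycle seemed to cost little strain, though the flat frame had to twist a little. As C6 already touched the metal, part of the approach had been paid, and what remained was stretching C6-H6 and rotating the acetate until O1 reached H6. The neighbouring oxime crowded C6 and perhaps held a hydrogen bond at the start, which pushed the barrier up a little, while the electron-rich ring and the cationic metal pulled it down, and the forecaster settled on a barrier of middling height. It pictured a concerted saddle point with the bond to the metal nearly formed and H6 roughly midway in its transfer. For the end it weighed the strong metal-aryl bond and the acetic acid held through its carbonyl oxygen against the lost anionic acetate bond, and it judged the step about thermoneutral, slightly uphill.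

Now the calculation. OrbMol v2 imitates ωB97M-V/def2-TZVPD; a small network trained at this level on similar steps corrected its electronic energies. The barrier counts from the form with one free carboxylate arm, not from the chelate. Barriers count from the starting form, in gas-phase electronic energy. What do you find? The step needs a climb of 4.1 kcal/mol to the saddle point. One initial conformer lies behind the barrier. The guess for the barrier, 13.0 kcal/mol, came out 8.9 kcal/mol too high. And the end of the step? Counted from the start, the final form is 9.7 kcal/mol lower. On the end minus the start the forecaster gave 1.5 kcal/mol, which is 11.2 kcal/mol too high. Your energies also give an activation barrier of 13.8 kcal/mol for the way back.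

What does the geometry say? At the saddle point Rh4-C6 measures 2.16 Å; it is 2.32 Å at the start and 2.06 Å at the end. The forecast of 2.20 Å for Rh4-C6 at the transition state came out 0.04 Å too long. And the hydrogen in transit? C6-H6 moves from 1.09 Å at the start to 1.27 Å in the transition structure. On C6-H6 in the transition state the forecaster gave 1.35 Å, which is 0.08 Å too long. H6-O1 moves from 1.37 Å at the saddle to 0.99 Å at the end. Along what line does it travel? The angle C6-H6-O1 measures 176° in the transition state. What do the other atoms on the metal do? At the transition state Rh4-O5 comes to 2.08 Å; it is 2.03 Å at the start and 2.15 Å at the end. At the saddle point Rh4-N3 reads 2.10 Å; it is 2.10 Å at the start and 2.09 Å at the end. At the transition state the angle N3-Rh4-C6 is 78°, at the end 79°. At the saddle point the angle O5-Rh4-C6 comes to 96°. One caution stays with you as you read these energies. Electronic energies contain no zero-point energy, and a hydrogen moves in this step.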